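Two bonds have to be made in `CC(=O)O[C:2]([CH:5]=[CH2:1])=[CH2:9].FC[CH:7]=[O:6]>>CC(=O)O[C:2]1=[CH:5][CH2:1][C@H:7](CF)[O:6][CH2:9]1`: C1-C7 and C9-O6 form. Nothing is broken outright. C1-C5, C2-C9 and C7-O6 each drops to a single bond, and C5-C2 rises to a double bond. C7 is joined to C1 and O6 to C9, so a ring of six atoms closes through C1, C5, C2, C9, O6 and C7. As drawn, from left to right, this step is a hetero-Diels-Alder reaction of a diene with a heterodienophile.

Now let us stand back from the board and ask how high the climb to this saddle point is. What do we mean by that height? Which kind of energy do we quote, from which zero, and with which method? We need a convention before we write anything down: the level is ωB97M-V/def2-TZVP//B3LYP-D3(BJ)/def2-SVP in the gas phase, the energies are given in electronic energy and a barrier is counted from the separated molecules, unless something else is named. On that footing the calculation gives a barrier of 24.3 kcal/mol at ωB97M-V/def2-TZVP//B3LYP-D3(BJ)/def2-SVP in the gas phase, in electronic energy, above the separated molecules.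

Let us walk through the kinds of energy, beginning with this bare electronic number. Zero-point energy is the vibrational energy that a molecule retains even at absolute zero. With that term included, we write a barrier of 26.4 kcal/mol at ωB97M-V/def2-TZVP//B3LYP-D3(BJ)/def2-SVP in the gas phase, in electronic energy with zero-point energy, above the separated molecules. Passing on to enthalpy, the board shows a barrier of 25.4 kcal/mol at ωB97M-V/def2-TZVP//B3LYP-D3(BJ)/def2-SVP in the gas phase, in enthalpy, above the separated molecules. Free energy comes next, and here we have a barrier of 40.1 kcal/mol at ωB97M-V/def2-TZVP//B3LYP-D3(BJ)/def2-SVP in the gas phase, in free energy (harmonic, 1 atm), above the separated molecules. Handling the low modes differently brings us to a barrier of 40.3 kcal/mol at ωB97M-V/def2-TZVP//B3LYP-D3(BJ)/def2-SVP in the gas phase, in free energy (low modes after Grimme, 1 atm), above the separated molecules. Then we turn to the standard state, where the harmonic treatment gives a barrier of 38.2 kcal/mol at ωB97M-V/def2-TZVP//B3LYP-D3(BJ)/def2-SVP in the gas phase, in free energy (harmonic, 1 M), above the separated molecules. The same standard state with the other low-mode treatment stands at a barrier of 38.4 kcal/mol at ωB97M-V/def2-TZVP//B3LYP-D3(BJ)/def2-SVP in the gas phase, in free energy (low modes after Grimme, 1 M), above the separated molecules.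

Now we keep the geometries and swap the method. On the geometries optimised at B3LYP-D3(BJ)/def2-SVP, the saddle point's and those of the minima on both sides, the barrier in electronic energy above the separated molecules in the gas phase comes to 19.0 kcal/mol at B3LYP-D3(BJ)/def2-SVP, 20.6 kcal/mol at M06-2X/6-31G(d), 17.5 kcal/mol at PBE0-D3(BJ)/def2-SVP, 25.5 kcal/mol at ωB97X-D/def2-TZVP and 24.3 kcal/mol at ωB97M-V/def2-TZVP. Each of these has its shift against the geometry's own level. Going from B3LYP-D3(BJ)/def2-SVP to M06-2X/6-31G(d)//B3LYP-D3(BJ)/def2-SVP, in electronic energy in the gas phase, raises the barrier, counted from the separated molecules, by 1.6 kcal/mol. Next, going from B3LYP-D3(BJ)/def2-SVP to PBE0-D3(BJ)/def2-SVP//B3LYP-D3(BJ)/def2-SVP, in electronic energy in the gas phase, lowers the barrier, counted from the separated molecules, by 1.5 kcal/mol. And going from B3LYP-D3(BJ)/def2-SVP to ωB97X-D/def2-TZVP//B3LYP-D3(BJ)/def2-SVP, in electronic energy in the gas phase, raises the barrier, counted from the separated molecules, by 6.5 kcal/mol.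

What does a surrounding medium do to the barrier? The barrier, counted from the separated molecules, moves by 0.5 kcal/mol on the way from the gas phase into a conductor-like polarizable continuum model of acetonitrile, at B3LYP-D3(BJ)/def2-SVP, in electronic energy: the two values count as about the same. With the second model of that solvent, the barrier, counted from the separated molecules, moves by 0.3 kcal/mol on the way from the gas phase into the SMD (solvation model based on density) continuum model of acetonitrile, at B3LYP-D3(BJ)/def2-SVP, in electronic energy: the two values count as about the same. Turning to the other solvent, the barrier, counted from the separated molecules, moves by 0.2 kcal/mol on the way from the gas phase into a conductor-like polarizable continuum model of toluene, at B3LYP-D3(BJ)/def2-SVP, in electronic energy: the two values count as about the same. Its second model completes the set: the barrier, counted from the separated molecules, moves by 0.2 kcal/mol on the way from the gas phase into the SMD (solvation model based on density) continuum model of toluene, at B3LYP-D3(BJ)/def2-SVP, in electronic energy: the two values count as about the same.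

Where does the step lead? On the right of the board stands `CC(=O)OC1=CC[C@H](CF)OC1`. The step has a -22.7 kcal/mol reaction energy at B3LYP-D3(BJ)/def2-SVP in the gas phase, in electronic energy, between the minima at the two ends of the path. The calculation reports a -25.4 kcal/mol reaction energy at ωB97M-V/def2-TZVP//B3LYP-D3(BJ)/def2-SVP in the gas phase, in electronic energy, between the minima at the two ends of the path. The transition state computed for this step is the exo one; the endo one lies lower in energy.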